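Look at what is drawn, you will find a good deal there. On the left you have `C[N-:5][N+:7]#[C:6]C(=O)OC`. Its three-atom core runs from N5 through N7 to C6: N5 carries a methyl group and a formal negative charge, N7 carries a formal positive charge, and C6 carries the ester group. On the right you have `[CH2:8]=[C:4](C)CC`. Its double bond joins C4, which carries a methyl group and an ethyl group, to C8, a methylene end. With the reacting atoms labelled, the step reads `COC(=O)[C:6]#[N+:7][N-:5]C.CC[C:4](C)=[CH2:8]>>CC[C@:4]1(C)[N:5](C)[N:7]=[C:6](C(=O)OC)[CH2:8]1`.

The step drawn here, read from left to right, is a 1,3-dipolar cycloaddition of a nitrile imine to an alkene.

Now read the right-hand side with me. Two bonds form, C6-C8 and N5-C4. C8-C4 drops to a single bond. The link between C6 and N7 is drawn triple on the left and double on the right. N5 stays joined to N7, and the formal charges on those two atoms are gone from the drawing. C4, N5, N7, C6 and C8 now make up a five-membered ring, so C4 is a ring carbon that still holds its methyl and ethyl groups, and C8 is a ring methylene between C6 and C4.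

You need two conventions from here on. For the numbers to come, energies are given in electronic energy at B3LYP-D3(BJ)/def2-SVP in the gas phase and a barrier is counted from the complex of the two partners, unless something else is named. Likewise, by bond order is meant the Wiberg bond order in the IAO basis.

Let us walk along the path, with your eye on the atom pairs C6-C8 and N5-C4: 1% into the stretch of the path in which the bonds change, the electronic energy at B3LYP-D3(BJ)/def2-SVP in the gas phase stands at 7.5 kcal/mol above the complex of the two partners; C6-C8 is 2.65 Å long (bond order 0.06), N5-C4 is 2.79 Å long (0.04).

Where does the transition state lie? The transition state comes at 25% of the stretch of the path in which the bonds change.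

And how high is it? The calculation arrives at a barrier that comes to 10.0 kcal/mol in electronic energy above the complex of the two partners at B3LYP-D3(BJ)/def2-SVP in the gas phase. Beside it stands a barrier that comes to 13.1 kcal/mol in electronic energy above the complex of the two partners at ωB97M-V/def2-TZVP//B3LYP-D3(BJ)/def2-SVP in the gas phase.

How far have the forming bonds come at that saddle point? Early or late is judged here by the bond orders: on average the two forming bonds have come 19% of their way at the transition state (early under 40%, late over 60%), which makes it early; the place on the way, in per cent of the stretch, is a second measure.

Do C6-C8 and N5-C4 change together, or one after the other? Along the path N5-C4 lags behind C6-C8. In numbers, C6-C8 reaches half of its change at 40% of the stretch of the path in which the bonds change, and N5-C4 reaches half of its change at 58% of that stretch. The path runs in one stage.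

Now go on down the far side and check the same two pairs of atoms, C6 with C8 and N5 with C4: 73% into the stretch of the path in which the bonds change, the electronic energy at B3LYP-D3(BJ)/def2-SVP in the gas phase stands at 20.9 kcal/mol below the complex of the two partners; C6-C8 is 1.58 Å long (bond order 0.93), N5-C4 is 2.08 Å long (0.61).

From the point at 73% of that stretch the energy has 38.7 kcal/mol yet to fall to the minimum at the product end of the path. The step as drawn has a -59.6 kcal/mol reaction energy in electronic energy between the minima at the two ends of the path at B3LYP-D3(BJ)/def2-SVP in the gas phase.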